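`C[C:7](=O)[O:2]/[CH:4]=[C:6](/Br)[C:3](C)=[O:5]>>C[C:7](=O)[O:5]/[C:3](C)=[C:6](/Br)[CH:4]=[O:2]`

`C[C:7](=O)[O:2]/[CH:4]=[C:6](/CC#N)[C:3](C)=[O:5]>>C[C:7](=O)[O:5]/[C:3](C)=[C:6](/CC#N)[CH:4]=[O:2]`

The pair shown is made of two reactions of a single class: from left to right as drawn, a 1,5-shift of an acyl group between the two oxygens of an enol ester of a 1,3-dicarbonyl compound each time.

The one change from member to member is the group on C6: a bromine atom in the bromo member, and in the cyanomethyl member a cyanomethyl group, joined to C6 through its methylene carbon. On the left-hand side, each member is an enol ester that also carries a ketone: the acetyl group, with C7 as its carbonyl carbon, is bonded through O2 to C4, C4 is double-bonded to C6, and C6 carries the ketone carbon C3 with its oxygen O5. On the right-hand side, each member is an enol ester that carries an aldehyde: the acetyl group is bonded through O5 to C3, C3 is double-bonded to C6, and C4 with O2 is the aldehyde carbonyl. In both reactions O5-C7 forms and O2-C7 breaks. C3-C6 rises to a double bond and C4-O2 rises to a double bond, while O5-C3 drops to a single bond and C6-C4 drops to a single bond. The changed group stands on C6 on both sides. C6 is an atom whose bonds change, through C3-C6 and C6-C4, and it lies two bonds from O2 and two bonds from O5.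

The level B3LYP-D3(BJ)/def2-SVP and the gas phase are common to the four reaction energies; either member's reaction energy is a difference between the reactant and the product, each at its lowest located minimum: right-hand side less left-hand side; reaction energies are ranked with their signs, the more negative being the lower, and not ranked at 1.0 kcal/mol or less apart; neither kind of energy has structures of its own: structures and harmonic frequencies are those of B3LYP-D3(BJ)/def2-SVP; in the free energies the temperature is 298.15 K and each molecule is an ideal gas at 1 atm.

The bromo member's reaction energy in electronic energy amounts to 1.0 kcal/mol, the cyanomethyl member's to 3.8 kcal/mol: a difference of 2.8 kcal/mol, and the bromo member lies lower.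

For the reaction energy in free energy the calculation returns 0.8 kcal/mol for the bromo member and 3.1 kcal/mol for the cyanomethyl member, so that the bromo member lies 2.3 kcal/mol lower.

The difference, the cyanomethyl member's reaction energy less the bromo member's, is what a formal exchange would cost or give: the cyanomethyl member's reaction forwards together with the bromo member's backwards.

On going from electronic energy to free energy the reaction energy of the bromo member shifts by -0.2 kcal/mol, the one of the cyanomethyl member by -0.7 kcal/mol; the difference was +2.8 kcal/mol and becomes +2.3 kcal/mol: a change of 0.5 kcal/mol.

For 294 pairs from 224 reactions of the class, a reaction energy shifts by 0.4 kcal/mol in the median, a difference by 0.4 kcal/mol (sizes only); eight in ten differences change by 0.8 kcal/mol at most; a lower member is named in electronic energy in 76 pairs; in free energy that member stays lower in 54, gives way in none, and the call is too close in 22; that count includes this pair.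

If a further pair from the class is to be judged, carry the difference in electronic energy over unchanged; eight times out of ten the difference in free energy lies within 0.8 kcal/mol of that; the lower member stays the lower in 54 of 76 pairs that can be ranked; single reaction energies are shifted no more than differences in this class: 0.4 kcal/mol against 0.4 kcal/mol in the median; whether the harmonic treatment is right in itself, these counts do not say.

Held against that rule, this pair's difference changes by 0.5 kcal/mol, within the rule's 0.8 kcal/mol; in electronic energy as in free energy, the lower reaction energy belongs to the bromo member.

How often such an estimate holds was counted on some computed cases of the class; for further cases it may hold less often.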